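The forecaster could see the drawn structures, the bonds that change, the level, the medium and what was asked. It could see no number of the calculation. I start where it started, with the reaction: `[N-:7]=[N+:4]=[O:1].Fc1ccccc1[C:6]#[CH:9]>>Fc1ccccc1-[c:6]1[n:7][n:4][o:1][cH:9]1`. As drawn, from left to right, this step is a 1,3-dipolar cycloaddition of nitrous oxide to an alkyne. Partner A is `[N-:7]=[N+:4]=[O:1]`, which bears O1, N4 and N7, and partner B is `[CH:9]#[C:6]c1ccccc1F`, which bears C6 and C9.

I read the drawing before anything else. In partner A the chain runs O1, N4, N7, with N4 in the middle. N4 carries a formal plus charge and N7 a formal minus charge. O1 and N7 are the two ends of the chain. In partner B, C6 and C9 share a triple bond. C9 carries the hydrogen. C6 carries the benzene ring, and the fluorine stands on the ring carbon next to the one joined to C6. Two bonds form: O1-C9 and N7-C6. They join the ends of the chain to the two alkyne carbons. So a ring of five atoms closes in the product, with O1, N4, N7, C6 and C9 in it. That much is certain from the drawing.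

Here I follow what the forecaster expected. The forecaster judged partner A to be a reluctant partner. It reasoned that a stable, linear molecule would have to bend hard before its ends could reach the alkyne. The forecaster thought the joining of two molecules would add a further cost. It expected both costs to show in the barrier. Then the two ends of the chain. The forecaster reasoned that C9 was the freer carbon. It expected O1-C9 to close a little tighter. It expected N7-C6 to stay a little longer at the saddle point. The forecaster reasoned that a strongly exergonic step and a heavy bending cost would balance at a central saddle point.

Now the calculation, one question at a time. Is there a saddle point linking the two sides? The optimised structure has a single imaginary frequency of 512i cm-1.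

I take the oxygen end. The saddle point shows O1-C9 measuring 2.04 Å at the transition state. The forecast of 2.10 Å for O1-C9 turned out 0.06 Å too long, which counts as a hit. Now the nitrogen end, where I read N7-C6 measuring 2.09 Å. The forecast of 2.25 Å for N7-C6 turned out 0.16 Å too long. For comparison, the closed ring has O1-C9 measuring 1.32 Å at the product end of the path and N7-C6 measuring 1.38 Å.

I leave the lengths here. The charges are IAO charges and the bond orders are of Wiberg's kind, in the IAO basis, at B3LYP-D3(BJ)/def2-SVP. How far have the two new bonds come? I read a bond order of 0.33 for O1-C9 at the transition state and a bond order of 0.35 for N7-C6. Along the old frame the saddle point has a bond order of 1.41 for O1-N4, a bond order of 2.15 for N4-N7 and a bond order of 2.43 for C9-C6. On average the two forming bonds stand at 28% of their change in bond order. The blind forecast that the transition state would be central does not hold: the saddle point is early. At the transition state, N7-C6 and O1-C9 are about equally far along. The path runs in one stage, and along the path N7-C6 and O1-C9 change together.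

Charges next, each atom at both points. I read -0.30 e on O1 at the reactant end of the path, then -0.26 e on O1 at the transition state. At the far end of the chain I read -0.18 e on N7 at the reactant end of the path, then -0.14 e on N7 at the transition state. The alkyne carbons show -0.21 e on C9 at the reactant end of the path, then -0.14 e on C9 at the transition state. Its neighbour shows -0.03 e on C6 at the reactant end of the path, then -0.03 e on C6 at the transition state.

Now the frontier orbitals of the two partners. The gap from the HOMO of partner A to the LUMO of partner B at B3LYP-D3(BJ)/def2-SVP, 8.1 eV, is larger than the gap from the HOMO of partner B to the LUMO of partner A at B3LYP-D3(BJ)/def2-SVP, 6.1 eV.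

What does the saddle point cost? I need the energy convention now. What follows is free energy (harmonic, 1 M) at ωB97M-V/def2-TZVP on geometries from B3LYP-D3(BJ)/def2-SVP in the gas phase, with each barrier counted from the separated molecules, wherever nothing else is named. I begin with the two partners. The electronic distortion energy of partner B at B3LYP-D3(BJ)/def2-SVP in the gas phase, 10.1 kcal/mol, is smaller than that of partner A, 30.6 kcal/mol. Against that cost stands an electronic interaction energy of -15.4 kcal/mol between the two distorted partners at the transition state at B3LYP-D3(BJ)/def2-SVP in the gas phase.

I fix the two sides of the step next. The step as a whole carries a reaction energy of -33.7 kcal/mol at ωB97M-V/def2-TZVP//B3LYP-D3(BJ)/def2-SVP in the gas phase, in free energy (harmonic, 1 M), between the separate, relaxed molecules of the two sides.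

Then the climb. The geometry level alone gives a 25.4 kcal/mol barrier at B3LYP-D3(BJ)/def2-SVP in the gas phase, in electronic energy, above the separated molecules. The number I came for is a 39.2 kcal/mol barrier at ωB97M-V/def2-TZVP//B3LYP-D3(BJ)/def2-SVP in the gas phase, in free energy (harmonic, 1 M), above the separated molecules. The blind forecast of 32.0 kcal/mol for the barrier in free energy (harmonic, 1 M) above the separated molecules at ωB97M-V/def2-TZVP//B3LYP-D3(BJ)/def2-SVP in the gas phase turned out 7.2 kcal/mol too low.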